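Look first at what sits around the reacting atoms in `C/[CH:6]=[CH:4]/[CH2:7][SiH2:8]c1ccc(Br)cc1`. Si8 carries two hydrogens and a phenyl ring with bromine para to the silicon, and it is bonded to the methylene carbon C7. C7 is joined to C4, and C4 is double-bonded to C6, which bears a methyl group. Now you can put the whole change in front of you: `C/[CH:6]=[CH:4]/[CH2:7][SiH2:8]c1ccc(Br)cc1>>C[C@@H:6]([CH:4]=[CH2:7])[SiH2:8]c1ccc(Br)cc1`.

The step drawn here, read from left to right, is a 1,3-silyl shift of an allylsilane.

What has to happen to the bonds? Si8-C6 forms and Si8-C7 breaks. The double bond changes place as well: C7-C4 rises to a double bond and C4-C6 drops to a single bond. In the product, the silicon stands on C6, next to the methyl group, and C7 is a methylene end.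

One convention for what comes next: charges are IAO charges and bond orders are Wiberg bond orders in the IAO basis, at B3LYP-D3(BJ)/def2-SVP.

So you have three questions to carry forward. How long are the two silicon-carbon bonds at the saddle point? Which of them has come further? And where between reactant and product does that point lie?

Take the geometry. The saddle point shows lengths of 2.29 Å for Si8-C6 and 2.34 Å for Si8-C7 at the transition state. For comparison, the two ends of the path have Si8-C7 measuring 1.90 Å at the reactant end of the path and Si8-C6 measuring 1.91 Å at the product end of the path.

How far has each bond come? The calculation has a bond order of 0.29 for Si8-C6 at the transition state and a bond order of 0.27 for Si8-C7. In the three-carbon chain you find a bond order of 1.28 for C7-C4 and a bond order of 1.29 for C4-C6. Put as progress, Si8-C6 has covered 31% of the way to its product bond order, and Si8-C7 has covered 72% of the way to its product bond order. At the transition state, Si8-C7 is further along than Si8-C6.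

And the position of the saddle point? On average the two forming and breaking bonds stand at 52% of their change in bond order at the transition state, and the transition state is central. Does anything else appear along the way? The path has a single stage.

What about the charge on the migrating silicon? The optimised structures place 0.79 e on Si8 at the reactant end of the path and 0.86 e on Si8 at the transition state. Its new partner carries -0.14 e on C6 at the reactant end of the path and -0.26 e on C6 at the transition state.

Only now turn to the energy. Barriers are counted from the minimum at the reactant end of the path; unless something else is named they are given in free energy (harmonic, 1 M), in the gas phase, at ωB97M-V/def2-TZVP//B3LYP-D3(BJ)/def2-SVP. How high is the climb? The calculation gives a 46.1 kcal/mol barrier in free energy (harmonic, 1 M) above the minimum at the reactant end of the path at ωB97M-V/def2-TZVP//B3LYP-D3(BJ)/def2-SVP in the gas phase. And where does the step end? It closes with a reaction energy of 3.4 kcal/mol in free energy (harmonic, 1 M) between the minima at the two ends of the path at ωB97M-V/def2-TZVP//B3LYP-D3(BJ)/def2-SVP in the gas phase.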